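Trust nothing that cannot be read off the drawing, so start there: `C[N:9]([CH2:4][CH:5]=[CH2:6])[C:8](c1cccc(Cl)c1)=[CH2:2]>>C/[N:9]=[C:8](/c1cccc(Cl)c1)[CH2:2][CH2:6][CH:5]=[CH2:4]`. N9 carries a methyl group and C4, and C4 leads on to C5 and C6, an alkene with a methylene end. C8 carries a chlorophenyl ring and is double-bonded to C2, a second methylene end. Along the chain C2, C8, N9, C4, C5, C6 the atoms are joined in a row, so a bond between C2 and C6 closes a ring of six. C2-C6 forms and N9-C4 breaks. C8-N9 rises to a double bond and C2-C8 drops to a single bond. C4-C5 rises to a double bond and C5-C6 drops to a single bond. As drawn, from left to right, this step is a Claisen-type [3,3]-sigmatropic rearrangement of an allyl vinyl or allyl aryl ether, sulfide or amine.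

The forecaster reasoned that the lone pair on N9 should feed electron density into C2. C2 should then be nucleophilic toward C6. The forecaster expected C2-C6 to change before N9-C4, once imine character had begun to develop at N9. The forecaster argued that the polarized array should pass its barrier more readily than an all-carbon analogue. The transition state should stand central on the path, and the path should run in one stage with no intermediate.

Those are claims, and they need testing. What follows is electronic energy at B3LYP-D3(BJ)/def2-SVP in the gas phase, with each barrier counted from the minimum at the reactant end of the path, wherever nothing else is named. Likewise, by bond order is meant the Wiberg bond order in the IAO basis.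

Where do C2-C6 and N9-C4 stand on the climb? 25% of the way along the stretch of the path in which the bonds change, the electronic energy at B3LYP-D3(BJ)/def2-SVP in the gas phase lies 23.3 kcal/mol above the minimum at the reactant end of the path; C2-C6 measures 2.35 Å (bond order 0.18), N9-C4 measures 1.65 Å (0.82).

Where does the saddle point lie? The transition state lies at 50% of the stretch of the path in which the bonds change. The blind forecast that the transition state would be central holds: at the transition state the two forming and breaking bonds stand, on average, at 47% of their change in bond order; under 40% counts as early and over 60% as late, so it is central; the per cent of the stretch measures something else, the place on the way. At the saddle point the six atoms of the ring lie roughly as in the chair form of cyclohexane.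

How high is that saddle point? The calculation gives a 36.9 kcal/mol barrier at ωB97M-V/def2-TZVP//B3LYP-D3(BJ)/def2-SVP in the gas phase, in electronic energy, above the minimum at the reactant end of the path. Beside it stands a 32.4 kcal/mol barrier at B3LYP-D3(BJ)/def2-SVP in the gas phase, in electronic energy, above the minimum at the reactant end of the path. The blind forecast of 27.0 kcal/mol for the barrier in electronic energy above the minimum at the reactant end of the path at B3LYP-D3(BJ)/def2-SVP in the gas phase turned out 5.4 kcal/mol too low.

Do C2-C6 and N9-C4 change together or one after the other? C2-C6 reaches half of its change at 52% of the stretch of the path in which the bonds change, and N9-C4 reaches half of its change at 50% of that stretch. N9-C4 and C2-C6 are about equally far along at the transition state. On the sequence, the blind forecast that C2-C6 would change before N9-C4 along the path stays open: the calculation does not settle it. The forecast that the path would run in one stage holds: the path runs in one stage.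

What remains of N9-C4 on the far side, and what does C2-C6 measure there? 98% of the way along the stretch of the path in which the bonds change, the electronic energy at B3LYP-D3(BJ)/def2-SVP in the gas phase lies 7.8 kcal/mol above the minimum at the reactant end of the path; C2-C6 measures 1.61 Å (bond order 0.93), N9-C4 measures 2.45 Å (0.06).

The path goes on beyond the point at 98% of that stretch: the energy there is still 14.3 kcal/mol above the minimum at the product end of the path. The step has a reaction energy of -6.5 kcal/mol at B3LYP-D3(BJ)/def2-SVP in the gas phase, in electronic energy, between the minima at the two ends of the path.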